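Two methyl groups and a fluorinated phenyl ring are what sit on the reacting carbons of this step: `C[C:1]#[N+:2][CH2-:5].C[C:4]#[C:7]c1ccccc1F>>C[C:1]1=[N:2][CH2:5][C:7](c2ccccc2F)=[C:4]1C`. As drawn, from left to right, this step is a 1,3-dipolar cycloaddition of a nitrile ylide to an alkyne.

Take the left side first. In the nitrile ylide, C1 carries a methyl group and is triply bonded to N2, which bears the formal plus charge. N2 is singly bonded to C5, a methylene end that bears the formal minus charge. In the alkyne, C4 carries a methyl group and C7 carries the aryl ring, whose fluorine stands on the ring carbon next to the one joined to C7.

The product is a neutral five-membered ring with one nitrogen in it. Two bonds form, C1-C4 and C5-C7, and each is a new carbon-carbon single bond. No bond breaks as drawn. C4-C7, a triple bond in the alkyne, is a double bond in the product, and the carbon-nitrogen triple bond of the ylide is a double bond there too. On the product side, C1 has its methyl group, N2 and C4 as neighbours. C4 has C1, its methyl group and C7, while C7 has C4, C5 and the aryl ring. C5 stands between N2 and C7 and carries no formal charge.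

A reaction energy is the difference between the separate, relaxed molecules of the two sides; the comparison is of electronic energies in the gas phase; both levels are run on one set of geometries, from B3LYP-D3(BJ)/def2-SVP. The reaction energy of this step is -91.3 kcal/mol at B3LYP-D3(BJ)/def2-SVP, -85.7 kcal/mol at B3LYP-D3(BJ)/def2-TZVP; that is a shift of +5.6 kcal/mol. Over 296 counted steps of this class, shifts run from +5.1 kcal/mol to +6.4 kcal/mol in eight cases of ten, with a median of +5.6 kcal/mol; this step, one of those counted, lies inside that span. For a further step in this class, add 5.6 kcal/mol to its reaction energy at B3LYP-D3(BJ)/def2-SVP to estimate the one at B3LYP-D3(BJ)/def2-TZVP, give or take 0.8 kcal/mol, that span's farthest reach from its median; the margin tells how well the one level can stand in for the other in this class, not how accurate either is. Worked on this step, -91.3 kcal/mol plus 5.6 kcal/mol makes -85.7 kcal/mol: the value at B3LYP-D3(BJ)/def2-TZVP, to the tenth. On the same geometries the more reliable ωB97M-V/def2-TZVP gives this step a reaction energy of -95.4 kcal/mol.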